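`N#C[C:4]#[N+:7][O-:1].O=C1C=C(F)C(=O)[CH:3]=[CH:2]1`

Notes to self on this step. Bonds to make: C4-C3 and O1-C2, in `N#C[C:4]#[N+:7][O-:1].O=C1C=C(F)C(=O)[CH:3]=[CH:2]1>>N#C[C:4]1=[N:7][O:1][C@@H:2]2C(=O)C=C(F)C(=O)[C@H:3]12`. Nothing breaks outright: C4-N7 drops to a double bond, C3-C2 drops to a single bond, and those atoms stay bonded. N7-O1 is drawn single on both sides, with a plus charge on N7 and a minus charge on O1 in the reactant and neither charge in the product.

What do the reactants offer? `N#C[C:4]#[N+:7][O-:1]` is a short chain: a cyano group on C4, C4 triple-bonded to N7, and N7 bonded to O1. Its two ends for new bonds are C4 and O1. `O=C1[CH:2]=[CH:3]C(=O)C(F)=C1` is a six-membered ring with two carbonyl groups across from each other and two ring double bonds. The one that reacts is C3-C2, each of its carbons carrying one hydrogen. The other carries the fluorine and is drawn unchanged in the product.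

Which way round do the ends join? C4 goes to C3, the carbon joined to the carbonyl that neighbours the fluorine-bearing carbon. O1 goes to C2, the carbon joined to the other carbonyl.

The product, `N#C[C:4]1=[N:7][O:1][C@@H:2]2C(=O)C=C(F)C(=O)[C@H:3]12`, has a new ring of C4, N7, O1, C2 and C3, and this ring shares C3-C2 with the old six-membered ring. C4 keeps its cyano group, both carbonyl groups remain, and C2 and C3 are stereocentres as drawn, each with one hydrogen. At the saddle point the reacting atoms form a ring of five atoms. How high does that saddle point stand?

Each number in a solvent rests on single points at the gas-phase geometries, in electronic energy at B3LYP-D3(BJ)/def2-SVP, and is set against the gas phase; the barrier is counted from the complex of the two partners; up to 0.5 kcal/mol counts as about the same. The calculation finds a barrier of 14.7 kcal/mol in the gas phase. With the conductor-like model, acetonitrile lowers the barrier by 0.6 kcal/mol; toluene lowers it by 0.3 kcal/mol: the second counts as about the same as in the gas phase. With SMD, acetonitrile lowers the barrier by 0.4 kcal/mol; toluene raises it by 0.5 kcal/mol: both count as about the same as in the gas phase. The two continuum models part most for toluene: SMD gives a barrier 0.8 kcal/mol higher than the conductor-like model. By charge is meant the IAO charge. The labelled atoms as drawn are C4, N7 and O1 of the chain and C2 and C3 of the ring: C4-C3 and O1-C2 form, C4-N7 drops to a double bond, C3-C2 drops to a single bond, and N7-O1 is drawn single on both sides. Signs aside, the labelled atoms bear 0.14 e less charge at the transition state than at the reactant end of the path. Take 100 steps computed alike whose labelled atoms bear over 0.10 e less charge, signs aside, at the transition state: acetonitrile in the conductor-like model lowers the barrier in 31 of them, leaves it about the same in 35 and raises it in 34; this step is among the 31 with the lower barrier; in SMD acetonitrile leaves this step's barrier about the same.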